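`C[C:7](=[O:6])[CH:5]=[C:2]=[O:10].C1CC1[C:1]#[CH:8]`

Two bonds have to be made, O6-C8 and C2-C1, and none is drawn as breaking. Ahead of any number, a sceptic asks what the structures themselves say. The reaction as drawn is `C[C:7](=[O:6])[CH:5]=[C:2]=[O:10].C1CC1[C:1]#[CH:8]>>C[c:7]1[o:6][cH:8][c:1](C2CC2)[c:2](=[O:10])[cH:5]1`. As drawn, from left to right, this step is a [4+2] cycloaddition of an alpha-oxoketene with an alkyne to a 4H-pyran-4-one.

O6 is the ketone oxygen on C7, and C2 is the central ketene carbon that carries O10. C1 is the alkyne carbon that bears the cyclopropyl group, and C8 is the terminal alkyne carbon. Each new bond therefore ends on one of the two alkyne carbons. The product carries a six-membered ring.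

One saddle point links the two ends of this path. What has to be known about it? How high does it stand, and high above what? Does that height stay put when the energy is worked out another way?

No height means anything until its terms are fixed. What follows is electronic energy at ωB97M-V/def2-TZVP on geometries from B3LYP-D3(BJ)/def2-SVP in the gas phase wherever nothing else is named, with each barrier counted from the separated molecules. The calculation assigns the step a 24.7 kcal/mol barrier in electronic energy above the separated molecules at ωB97M-V/def2-TZVP//B3LYP-D3(BJ)/def2-SVP in the gas phase.

The starting point needs checking next. The separated molecules are one possible zero. The two partners also form a complex, a minimum at the reactant end of the path, and that minimum is a second zero. The same saddle point also carries a 28.3 kcal/mol barrier in electronic energy above the complex of the two partners at ωB97M-V/def2-TZVP//B3LYP-D3(BJ)/def2-SVP in the gas phase. How far apart do the two zeros lie at the level that supplied the geometries? Counted from the complex of the two partners the barrier in electronic energy at B3LYP-D3(BJ)/def2-SVP in the gas phase is 5.7 kcal/mol higher than counted from the separated molecules. Keep basis-set superposition in mind: with a double-zeta basis, partners that sit close use each other's basis functions, so the complex and the saddle point both come out a few kcal/mol too low relative to the separated molecules.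

Now the method comes under scrutiny. What does the saddle point cost when the structures stay as they are and only the energy is worked out anew? Keeping the structures of the saddle point and of the minima on both sides as B3LYP-D3(BJ)/def2-SVP gave them, the barrier in electronic energy above the separated molecules in the gas phase is 16.3 kcal/mol at B3LYP-D3(BJ)/def2-SVP, 25.1 kcal/mol at M06-2X/6-311+G(d,p), 21.9 kcal/mol at M06-2X/6-31G(d), 19.6 kcal/mol at PBE0-D3(BJ)/def2-TZVP and 24.7 kcal/mol at ωB97M-V/def2-TZVP.

A row of values leaves each change still to be stated. The level that made the geometries is the reference here, so how far do three of the others move from it? In electronic energy in the gas phase, the change from B3LYP-D3(BJ)/def2-SVP to M06-2X/6-311+G(d,p)//B3LYP-D3(BJ)/def2-SVP raises the barrier, counted from the separated molecules, by 8.8 kcal/mol. Next, in electronic energy in the gas phase, the change from B3LYP-D3(BJ)/def2-SVP to M06-2X/6-31G(d)//B3LYP-D3(BJ)/def2-SVP raises the barrier, counted from the separated molecules, by 5.6 kcal/mol. Finally, in electronic energy in the gas phase, the change from B3LYP-D3(BJ)/def2-SVP to PBE0-D3(BJ)/def2-TZVP//B3LYP-D3(BJ)/def2-SVP raises the barrier, counted from the separated molecules, by 3.3 kcal/mol.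

One question remains: where does the step lead? The path has a reaction energy in electronic energy between the minima at the two ends of the path at B3LYP-D3(BJ)/def2-SVP in the gas phase that comes to -57.0 kcal/mol. The step has a reaction energy in electronic energy between the minima at the two ends of the path at ωB97M-V/def2-TZVP//B3LYP-D3(BJ)/def2-SVP in the gas phase that comes to -52.2 kcal/mol.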